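Seeing `[CH:5]#[N+:2][CH2-:3].CCO[C:6]1=[CH:9]CCCC1>>CCO[C@:6]12CCCC[C@H:9]1[CH:5]=[N:2][CH2:3]2`, the forecaster thought the electronic match would be poor. I set that thought aside for a moment and read the drawing myself. As drawn, from left to right, this step is a 1,3-dipolar cycloaddition of a nitrile ylide to an alkene. Partner A is `[CH:5]#[N+:2][CH2-:3]`, which bears N2, C3 and C5, and partner B is `CCO[C:6]1=[CH:9]CCCC1`, which bears C6 and C9. I check the atoms one at a time. C3 is the methylene end of partner A. C5 is the other end, with one hydrogen. N2 stands between them. Partner B has a six-membered ring. C6 carries the ethoxy group. C9 is its neighbour across the double bond, with one hydrogen. I count the new bonds: C5-C9 and C3-C6. C9-C6 drops to a single bond, and N2-C5 drops from a triple to a double bond. The product has a five-membered ring fused to a six-membered ring. In the product C6 has no hydrogen. That much I can commit to from the drawing alone.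

Now the forecaster's chain, link by link. The forecaster reasoned that partner A would be a strongly nucleophilic dipole. The forecaster argued that the ethoxy group would make partner B electron-rich as well. It reasoned that neither partner would offer a good acceptor orbital. That mismatch alone should push the barrier up. The forecaster expected C6 to become a quaternary centre. The forecaster thought this would hinder the C3-C6 contact. The forecaster pictured C5 as the relatively electrophilic end of partner A. It reasoned that C5 should engage C9, the carbon enriched by the oxygen lone pair. The forecaster guessed a C5-C9 distance clearly on the way to a bond, and it guessed a long C3-C6 distance. The forecaster guessed that one bond would be advanced and the other only beginning. It reasoned that the saddle point would therefore be central. The forecaster thought that two molecules becoming one would cost a large amount of entropy. The forecaster expected that cost to come on top of the mismatch and the quaternary centre. The forecaster guessed its barrier from those three costs.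

I stop there and turn to the calculation. The search ends at a saddle point with a single imaginary frequency of 485i cm-1. The path has a single stage. I want to know what moves in that mode. C5-C9 makes up 44% of the stretching of the two forming bonds in the imaginary mode, and C3-C6 makes up 56% of the stretching of the two forming bonds in the imaginary mode.

Now the distances, one bond at a time. Take C5-C9. The optimised structure has a C5-C9 distance of 2.42 Å at the transition state. The forecast of 2.20 Å for C5-C9 came out 0.22 Å too short. Across the other gap I read a C3-C6 distance of 2.35 Å. The forecast of 2.60 Å for C3-C6 came out 0.25 Å too long. Next comes a C5-C9 distance of 1.51 Å at the product end of the path, with a C3-C6 distance of 1.56 Å.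

Distances alone leave me short of a position on the path, so I go to the bond orders. Bond orders are Wiberg bond orders in the IAO basis, at B3LYP-D3(BJ)/def2-SVP. The saddle point has C5-C9 with a bond order of 0.26 at the transition state and C3-C6 with a bond order of 0.27. Inside the partners I find C9-C6 with a bond order of 1.53 and N2-C3 with a bond order of 1.41. C5-C9 has made 26% of its change in bond order, and C3-C6 has made 29% of its change in bond order. On average the two forming bonds stand at 28% of their change in bond order. Where on the path does the saddle point sit? The blind forecast that the transition state would be central does not hold: the saddle point is early.

Energies are the last question, and I fix the convention now: unless something else is named, barriers are counted from the separated molecules and given in free energy (harmonic, 1 M), in the gas phase, at B3LYP-D3(BJ)/def2-TZVP//B3LYP-D3(BJ)/def2-SVP. The frontier orbitals come along with them. I note the HOMO of partner A at -5.8 eV at B3LYP-D3(BJ)/def2-SVP and the LUMO of partner A at -0.5 eV at B3LYP-D3(BJ)/def2-SVP. For the other molecule I note the HOMO of partner B at -5.7 eV at B3LYP-D3(BJ)/def2-SVP and the LUMO of partner B at 0.9 eV at B3LYP-D3(BJ)/def2-SVP. Across the pair, the gap from the HOMO of partner A to the LUMO of partner B at B3LYP-D3(BJ)/def2-SVP, 6.7 eV, is larger than the gap from the HOMO of partner B to the LUMO of partner A at B3LYP-D3(BJ)/def2-SVP, 5.3 eV.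

The overall step comes next. The calculation has a reaction energy of -40.2 kcal/mol in free energy (harmonic, 1 M) between the separate, relaxed molecules of the two sides at B3LYP-D3(BJ)/def2-TZVP//B3LYP-D3(BJ)/def2-SVP in the gas phase. How high is the climb on the way there? I split it into parts. The electronic distortion energy of partner B at B3LYP-D3(BJ)/def2-SVP in the gas phase, 14.3 kcal/mol, is smaller than that of partner A, 16.0 kcal/mol. The 16.0 kcal/mol of electronic energy to distort partner A, the 14.3 kcal/mol of electronic energy to distort partner B and the electronic interaction energy of -14.6 kcal/mol between them add up to the barrier of 15.7 kcal/mol in electronic energy above the separated molecules at B3LYP-D3(BJ)/def2-SVP in the gas phase. One figure remains, the one I have been working toward. The calculation arrives at a 29.6 kcal/mol barrier in free energy (harmonic, 1 M) above the separated molecules at B3LYP-D3(BJ)/def2-TZVP//B3LYP-D3(BJ)/def2-SVP in the gas phase. The blind forecast of 24.0 kcal/mol for the barrier in free energy (harmonic, 1 M) above the separated molecules at B3LYP-D3(BJ)/def2-TZVP//B3LYP-D3(BJ)/def2-SVP in the gas phase came out 5.6 kcal/mol too low. For steps of this kind the more reliable ωB97M-V/def2-TZVP puts the reaction energy about 12 kcal/mol lower than B3LYP-D3(BJ)/def2-TZVP does, which would make it about -52 kcal/mol in free energy for this step.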